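At the reactant end of the path no bond has started to change, and the two molecules stand as drawn: `[CH2-]/[N+](C)=C/C(C)=O` and `N#C/C=C/C#N`. The whole change, with the reacting atoms labelled, is `CC(=O)/[CH:7]=[N+:9](\C)[CH2-:8].N#C/[CH:6]=[CH:4]/C#N>>CC(=O)[C@H:7]1[N:9](C)[CH2:8][C@H:4](C#N)[C@H:6]1C#N`. The step drawn here, read from left to right, is a 1,3-dipolar cycloaddition of an azomethine ylide to an alkene.

The ylide, labelled `CC(=O)/[CH:7]=[N+:9](\C)[CH2-:8]`, is a chain of three reacting atoms, C7, N9 and C8, with the nitrogen in the middle. C7 bears one hydrogen and an acetyl group, whose carbonyl carbon is bonded directly to it, and a double bond joins C7 to N9. N9 bears a methyl group and the formal positive charge. C8 is a methylene end with two hydrogens and the formal negative charge, and a bond drawn single holds it to N9. The alkene, labelled `N#C/[CH:6]=[CH:4]/C#N`, has its double bond between C6 and C4. Each of these two carbons bears one hydrogen and one cyano group, and the two cyano groups stand trans across the double bond as drawn.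

What has to happen can be read from the labels. The two ends of the ylide, C7 and C8, each take up one carbon of the alkene. The bond C7-C6 forms, joining the carbon with the acetyl group to a carbon with a cyano group. The bond C8-C4 forms, joining the methylene end to the other carbon with a cyano group. Two bonds form and none breaks, and C6-C4 and C7-N9 each drop to a single bond. No bond inside the acetyl, methyl or cyano groups stands among those that change.

The product `CC(=O)[C@@H]1[C@H](C#N)[C@@H](C#N)CN1C` is a saturated five-membered ring of one nitrogen and four carbons. Labelled, it reads `CC(=O)[C@H:7]1[N:9](C)[CH2:8][C@H:4](C#N)[C@H:6]1C#N`. Going round the ring from N9, one meets C8 with its two hydrogens, then C4 with its cyano group, then C6 with its cyano group, then C7 with its acetyl group, which closes back on N9. The methyl group remains on N9. The two carbons with cyano groups are neighbours in the ring, and C6 is also the neighbour of C7. The product carries no formal charges.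

Energies are electronic, at B3LYP-D3(BJ)/def2-SVP in the gas phase, counted from the complex of the two partners; how far a bond has come means the share made of its change in Wiberg bond order between the path's two ends. This step's barrier is 1.5 kcal/mol and its reaction energy -34.4 kcal/mol. The saddle point has C7-C6 at 2.43 Å (bond order 0.25) and C8-C4 at 2.34 Å (bond order 0.30). There the two forming bonds have come 22% of their way on the mean; in its class, 258 steps computed alike, the median is 27% and eight of ten lie between 20% and 30%: this step lies inside that span. Cut in two at their median reaction energy, -43.0 kcal/mol, these steps stand so: the more downhill half has its saddle points at a median of 26%, the other half at 27%: within a point of each other: in this class the two halves do not part; this step is of the less downhill half. Its class beside two others computed alike, in the order of their median reaction energies; each gives that median and the median of how far the bonds have come at the saddle points: this step's class, 258 steps: -43.0 kcal/mol, 27%; a hetero-Diels-Alder reaction of a diene with a heterodienophile, 614 steps: -15.4 kcal/mol, 43%; a retro-hetero-Diels-Alder loss of carbon dioxide from a 3,6-dihydro-2-pyranone to a diene, 409 steps: -0.4 kcal/mol, 53%. In this step's class the bonds have come within 7 points of the class's median in eight of ten or more of the steps: so much to allow for on a next step of the class. With the geometries unchanged, a better level, ωB97M-V/def2-TZVP, gives this step a reaction energy of -47.3 kcal/mol. At ωB97M-V/def2-TZVP the median reaction energy for this step's class would be about -52 kcal/mol in place of -43.0 kcal/mol.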